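The forecaster reasoned that a ylide adding across an alkene to close a ring would make both new bonds in one act, though unevenly. It reasoned that the barrier should come from bending the two molecules and bringing them close, and that a strong pairing of orbitals would pay some of this back.

What do the drawings themselves say? In the names used below, partner A is `[CH2-:4]/[N+:8](C)=[CH:1]\C#N`, which bears C1, C4 and N8, and partner B is `[CH2:6]=[CH:5]C(=O)N(C)C`, which bears C5 and C6. C4 is a bare methylene end with a formal negative charge, and C1 bears the cyano group. C6 is the terminal methylene of the alkene, and C5 bears the dimethylamide group. C1-C5 forms and C4-C6 forms, and the product `CN(C)C(=O)[C@@H]1CCN(C)[C@H]1C#N` holds a five-membered ring.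

The forecaster argued that the unsubstituted end of the ylide should attack the terminal carbon of the alkene with ease, so the bond between these two was expected to be the tighter contact at the saddle point. It reasoned that the cyano group would weaken the other end of the ylide, and that the contact between the two substituted carbons should stay more open. The forecaster judged that the climb should be small, since one end of the ylide was thought to be close to a free carbanion. It thought that some cost would come from the tertiary amide in the endo, s-cis shape. With both contacts expected to be long, the forecaster concluded that the saddle point would come early.

What has to be known before anything else? Whether the stationary point is a saddle point at all: the optimised endo structure, with the amide carbonyl s-cis to the reacting double bond beside it, has a single imaginary frequency of 304i cm-1. How long is the contact between the substituted carbons? The geometry shows C1-C5 measuring 2.63 Å at the transition state. The forecast of 2.45 Å for C1-C5 came out 0.18 Å too short. And the contact between the two methylene ends? Here the structure has C4-C6 measuring 2.24 Å. For this second distance, the forecast of 2.15 Å for C4-C6 came out 0.09 Å too short, which counts as a hit.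

A length alone does not say how much bonding there is, and a definition is needed: by bond order is meant the Wiberg bond order in the IAO basis, by charge the IAO charge, at B3LYP-D3(BJ)/def2-SVP. With that fixed, C1-C5 stands at 17% of its change in bond order at the transition state, and C4-C6 stands at 32% of its change in bond order. Over the pair, the two forming bonds have made 24% of their change in bond order on average. On the place of the saddle point along the path, the blind forecast that the transition state would be early holds: this is an early transition state.

How much does each molecule pay to reach this shape? Before any energy the convention must be stated: the level is ωB97M-V/def2-TZVP//B3LYP-D3(BJ)/def2-SVP in the gas phase and the energies are given in electronic energy, unless something else is named; a barrier is counted from the complex of the two partners. The analysis assigns 7.4 kcal/mol of electronic energy to distort partner A into its transition-state shape at B3LYP-D3(BJ)/def2-SVP in the gas phase. For the alkene it is 4.4 kcal/mol of electronic energy to distort partner B into its transition-state shape at B3LYP-D3(BJ)/def2-SVP in the gas phase. Against these stands an electronic interaction energy of -22.8 kcal/mol between the two distorted partners at the transition state at B3LYP-D3(BJ)/def2-SVP in the gas phase.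

How high is the climb, and how firmly does the answer depend on the functional? Across the methods, the barrier in electronic energy above the complex of the two partners in the gas phase, always with the saddle point and the minima on both sides as optimised at B3LYP-D3(BJ)/def2-SVP, comes to 3.5 kcal/mol at B3LYP-D3(BJ)/def2-SVP, 5.5 kcal/mol at M06-2X/def2-TZVP, 2.5 kcal/mol at PBE0-D3(BJ)/def2-TZVP, 6.3 kcal/mol at ωB97X-D/def2-TZVP and 5.3 kcal/mol at ωB97M-V/def2-TZVP. The blind forecast of 8.0 kcal/mol for the barrier in electronic energy above the complex of the two partners at ωB97M-V/def2-TZVP//B3LYP-D3(BJ)/def2-SVP in the gas phase came out 2.7 kcal/mol too high.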